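I start with what is drawn. One partner is `C[CH2:7][CH:3]=O`, the other is `C[CH:4](N)O`. C3 is the formyl carbon: it carries an oxygen by a double bond, one hydrogen, and C7. C7 is a methylene carbon with a methyl group on its other side. C4 carries a methyl group, an amino group, a hydroxyl group and the hydrogen H4. The products are `C[C:4](N)(O)[CH:3]=O` and `C[CH3:7]`.

I list the bonds. C4-H4 breaks. C7-C3 breaks. H4-C7 forms. C4-C3 forms. The reacting atoms C4, H4, C7 and C3 make a ring of four atoms at the transition state. I commit to that list and move on.

What would one expect from the structures alone? The forecaster reasoned that four single bonds must reorganise in a tight ring with no double bond to mediate the exchange. It reasoned that such an exchange should be very costly. The forecaster thought that the amino and hydroxyl groups on C4 would ease the release of H4, but that C7 would be a poor place to receive it. The help from the substituents was expected to leave the barrier very high. The forecaster argued that a hydrogen would move more readily than a formyl group, so H4-C7 should change before C7-C3. It judged the overall energy change to be near neutral, so the transition state should sit centrally. It expected a single stage.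

Now I walk the path. I need conventions before any number. For the energies, barriers are counted from the complex of the two partners; unless something else is named they are given in electronic energy, in the gas phase, at B3LYP-D3(BJ)/def2-SVP. For the bonds, the bond orders are of Wiberg's kind, in the IAO basis and the charges are IAO charges.

I look at the reactant end, and I ask where the four atoms stand. In the calculation, at 1% of the stretch of the path in which the bonds change the electronic energy at B3LYP-D3(BJ)/def2-SVP in the gas phase is 18.4 kcal/mol above the complex of the two partners, with H4-C7 at 2.20 Å (bond order 0.00), C4-C3 at 2.62 Å (0.03), C4-H4 at 1.11 Å (0.79), C7-C3 at 1.53 Å (0.98).

Next I want the top. Where does it lie? The transition state comes at 54% of the stretch of the path in which the bonds change. The four bonds deserve a look right there: at 54% of the stretch of the path in which the bonds change the electronic energy at B3LYP-D3(BJ)/def2-SVP in the gas phase is 80.4 kcal/mol above the complex of the two partners, with H4-C7 at 1.47 Å (bond order 0.23), C4-C3 at 2.06 Å (0.38), C4-H4 at 1.65 Å (0.14), C7-C3 at 1.90 Å (0.48). On the placement of the saddle point, the blind forecast that the transition state would be central holds: judged by how far the bond changes have come, the transition state is central.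

How high is the climb? The path's own top corresponds to an 80.4 kcal/mol barrier in electronic energy above the complex of the two partners at B3LYP-D3(BJ)/def2-SVP in the gas phase. A single-point energy on the same geometry yields an 84.4 kcal/mol barrier in electronic energy above the complex of the two partners at ωB97M-V/def2-TZVP//B3LYP-D3(BJ)/def2-SVP in the gas phase. As to the height, the blind forecast of 75.0 kcal/mol for the barrier in electronic energy above the complex of the two partners at B3LYP-D3(BJ)/def2-SVP in the gas phase came out 5.4 kcal/mol too low.

Now the sequence of the bonds. I take the two that the question concerns. The computed path says that H4-C7 is half changed at 61% of the stretch of the path in which the bonds change, and that C7-C3 is half changed at 53% of that stretch. At the top itself, at the transition state, H4-C7 is less advanced than C7-C3. Concerning the sequence, the blind forecast that H4-C7 would change before C7-C3 along the path has the numbers leaning against it: they put C7-C3 ahead, though not by enough on every measure for a firm call.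

Does anything interrupt the path on the way? The forecast that the path would run in one stage holds: the path runs in one stage.

I finish at the product end. I look at the same four bonds there: at 99% of the stretch of the path in which the bonds change the electronic energy at B3LYP-D3(BJ)/def2-SVP in the gas phase is 27.5 kcal/mol above the complex of the two partners, with H4-C7 at 1.09 Å (bond order 0.87), C4-C3 at 1.66 Å (0.85), C4-H4 at 2.22 Å (0.00), C7-C3 at 2.43 Å (0.05).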